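Here is the drawing: `Clc1cccc(-c2cc[c:2]([N+:7]#[C-:9])cc2)c1>>Clc1cccc(-c2cc[c:2]([C:9]#[N:7])cc2)c1`. The forecaster thought the aryl carbon would slide sideways from N7 to C9. The step drawn here, read from left to right, is a rearrangement of an isocyanide to a nitrile.

I read the structures before anything else. Two benzene rings are joined by a single bond. One ring carries a chlorine. The other carries the reacting group at C2, opposite the bond between the rings. On the left, C2 is bonded to N7, and N7 is triply bonded to C9. N7 has a formal plus charge and C9 a formal minus charge. On the right, C2 is bonded to C9, and N7 is the end atom of the triple bond. So C2-N7 breaks and C2-C9 forms. Nothing else changes in the drawing.

Now the forecaster's reasoning, step by step. The forecaster reasoned that the nitrile would be far more stable than the charge-separated isocyanide. It reasoned that the barrier would come mostly from bending the linear unit and weakening the carbon-nitrogen bond. The forecaster thought an aryl group should migrate a little more easily than an alkyl group, because its trigonal carbon and pi system could stabilize the bridging arrangement. The forecaster judged the chlorine too remote to tune C2 by more than a tiny amount. The forecaster inferred a figure for the barrier from these costs.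

Then the geometry. The forecaster pictured C2 bridging both ends of the cyanide unit in a tight, bent arrangement. It expected the cyanide unit to stay essentially intact. It expected C2-N7 to be clearly stretched and C2-C9 to be still long. The forecaster judged that the two distances would be comparable. It concluded that the transition state would be central, since the product would still be far away.

I turn to the calculation and fix the ground rules. The level is ωB97M-V/def2-TZVP//B3LYP-D3(BJ)/def2-SVP in the gas phase and the energies are given in electronic energy, unless something else is named; a barrier is counted from the minimum at the reactant end of the path.

My first question is how many stages the path has. The path runs in one stage. The calculation locates a single imaginary frequency of 388i cm-1. Of the stretching of the two forming and breaking bonds in the imaginary mode, C2-N7 makes up 82%.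

I want the height next. The climb comes out as a 37.2 kcal/mol barrier in electronic energy above the minimum at the reactant end of the path at ωB97M-V/def2-TZVP//B3LYP-D3(BJ)/def2-SVP in the gas phase. The blind forecast of 37.0 kcal/mol for the barrier in electronic energy above the minimum at the reactant end of the path at ωB97M-V/def2-TZVP//B3LYP-D3(BJ)/def2-SVP in the gas phase came out 0.2 kcal/mol too low, which counts as a hit. For the whole step I note a reaction energy of -19.8 kcal/mol in electronic energy between the minima at the two ends of the path at ωB97M-V/def2-TZVP//B3LYP-D3(BJ)/def2-SVP in the gas phase.

Now I go bond by bond, and I begin with the bond that is lost. The optimised structure has C2-N7 at 1.38 Å at the reactant end of the path. Next comes C2-N7 at 1.78 Å at the transition state. The forecast of 1.80 Å for C2-N7 came out 0.02 Å too long, which counts as a hit.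

I move to the new bond and start from its end value. The path closes with C2-C9 at 1.43 Å at the product end of the path. Back at the saddle stands C2-C9 at 1.63 Å at the transition state. The forecast of 1.90 Å for C2-C9 came out 0.27 Å too long.

Lengths alone are one measure, so I need a second one. The bond orders are of Wiberg's kind, in the IAO basis and the charges are IAO charges, at B3LYP-D3(BJ)/def2-SVP. I check the three reacting atoms one at a time. C2 shows a charge of 0.09 e on C2 at the reactant end of the path and a charge of 0.09 e on C2 at the transition state. N7 shows a charge of -0.10 e on N7 at the reactant end of the path and a charge of -0.17 e on N7 at the transition state. C9 shows a charge of -0.07 e on C9 at the reactant end of the path and a charge of -0.07 e on C9 at the transition state.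

Bond orders come next. The calculation assigns C2-C9 with a bond order of 0.69 and C2-N7 with a bond order of 0.45. C2-C9 stands at 63% of its change in bond order. C2-N7 stands at 59% of its change in bond order. The two forming and breaking bonds have made 61% of their change in bond order on average. The balance of the two bonds comes as a synchronicity of 0.97 at the transition state.

One question remains: where does the saddle point sit on the path? The blind forecast that the transition state would be central does not hold: the saddle point is late.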